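Bonds to track in `Fc1c(F)c(F)c(C[C:3]#[CH:8])c(F)c1F.C[B:2](Cl)[Cl:7]>>C[B:2](Cl)/[CH:8]=[C:3](/Cc1c(F)c(F)c(F)c(F)c1F)[Cl:7]`: C8-B2 and C3-Cl7 are the new ones, and B2-Cl7 is the one lost. C8-C3 is drawn triple on the left and double on the right. Reading the atoms off the drawing: C8 is the terminal alkyne carbon and keeps its hydrogen, C3 carries the methylene group that links to the pentafluorophenyl ring, and B2 holds a methyl group and two chlorines, of which Cl7 ends up on C3. As drawn, from left to right, this step is a haloboration of an alkyne, boron and the halogen adding to one side over four centres.

Open questions for later me: how high is the saddle point of this step? And what does "the barrier" refer to, once the kind of energy and the level can both be swapped?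

Baseline for these notes: the setting, unless another is named: electronic energy, ωB97M-V/def2-TZVP//B3LYP-D3(BJ)/def2-SVP, the gas phase, with a barrier measured from the separated molecules. On that footing the step has a barrier that comes to 14.5 kcal/mol in electronic energy above the separated molecules at ωB97M-V/def2-TZVP//B3LYP-D3(BJ)/def2-SVP in the gas phase.

Now walk up the kinds of energy, one at a time. Zero-point energy comes in now, and the saddle point stands at a barrier that comes to 15.1 kcal/mol in electronic energy with zero-point energy above the separated molecules at ωB97M-V/def2-TZVP//B3LYP-D3(BJ)/def2-SVP in the gas phase. The barrier, counted from the separated molecules, moves by 0.6 kcal/mol when electronic energy with zero-point energy takes the place of electronic energy at B3LYP-D3(BJ)/def2-SVP in the gas phase: the two values count as about the same.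

Reminder to self: the enthalpy of activation is the enthalpy of the saddle point measured against that of the starting molecules. Here the calculation finds a barrier that comes to 14.6 kcal/mol in enthalpy above the separated molecules at ωB97M-V/def2-TZVP//B3LYP-D3(BJ)/def2-SVP in the gas phase. The barrier, counted from the separated molecules, moves by 0.1 kcal/mol when enthalpy takes the place of electronic energy at B3LYP-D3(BJ)/def2-SVP in the gas phase: the two values count as about the same.

Free energy is the next stop, and this step has a barrier that comes to 28.9 kcal/mol in free energy (harmonic, 1 atm) above the separated molecules at ωB97M-V/def2-TZVP//B3LYP-D3(BJ)/def2-SVP in the gas phase. The barrier, counted from the separated molecules, rises by 14.4 kcal/mol when free energy (harmonic, 1 atm) takes the place of electronic energy at B3LYP-D3(BJ)/def2-SVP in the gas phase.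

Swap the treatment of the low modes and the same saddle point has a barrier that comes to 29.6 kcal/mol in free energy (low modes after Grimme, 1 atm) above the separated molecules at ωB97M-V/def2-TZVP//B3LYP-D3(BJ)/def2-SVP in the gas phase. The barrier, counted from the separated molecules, rises by 15.1 kcal/mol when free energy (low modes after Grimme, 1 atm) takes the place of electronic energy at B3LYP-D3(BJ)/def2-SVP in the gas phase.

Go back to the harmonic treatment and change the standard state: now it is a barrier that comes to 27.0 kcal/mol in free energy (harmonic, 1 M) above the separated molecules at ωB97M-V/def2-TZVP//B3LYP-D3(BJ)/def2-SVP in the gas phase. The barrier, counted from the separated molecules, rises by 12.5 kcal/mol when free energy (harmonic, 1 M) takes the place of electronic energy at B3LYP-D3(BJ)/def2-SVP in the gas phase.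

With both changes in place, the step shows a barrier that comes to 27.7 kcal/mol in free energy (low modes after Grimme, 1 M) above the separated molecules at ωB97M-V/def2-TZVP//B3LYP-D3(BJ)/def2-SVP in the gas phase. The barrier, counted from the separated molecules, rises by 13.2 kcal/mol when free energy (low modes after Grimme, 1 M) takes the place of electronic energy at B3LYP-D3(BJ)/def2-SVP in the gas phase.

Second axis: the structures stay put and only the level moves. Side by side, with the saddle point and the minima on both sides kept as optimised at B3LYP-D3(BJ)/def2-SVP, the barrier in electronic energy above the separated molecules in the gas phase comes to 10.4 kcal/mol at B3LYP-D3(BJ)/def2-SVP, 17.1 kcal/mol at B3LYP/6-31G(d), 13.5 kcal/mol at M06-2X/6-31G(d), 10.9 kcal/mol at PBE0-D3(BJ)/def2-TZVP and 14.5 kcal/mol at ωB97M-V/def2-TZVP.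

Now each comparison against the level of the geometries. Comparison one: in electronic energy in the gas phase, the change from B3LYP-D3(BJ)/def2-SVP to B3LYP/6-31G(d)//B3LYP-D3(BJ)/def2-SVP raises the barrier, counted from the separated molecules, by 6.7 kcal/mol. Comparison two: in electronic energy in the gas phase, the change from B3LYP-D3(BJ)/def2-SVP to M06-2X/6-31G(d)//B3LYP-D3(BJ)/def2-SVP raises the barrier, counted from the separated molecules, by 3.1 kcal/mol. Comparison three: in electronic energy in the gas phase, the change from B3LYP-D3(BJ)/def2-SVP to PBE0-D3(BJ)/def2-TZVP//B3LYP-D3(BJ)/def2-SVP moves the barrier, counted from the separated molecules, by 0.5 kcal/mol: the two values count as about the same.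

Where does the step lead? To `C[B:2](Cl)/[CH:8]=[C:3](\[Cl:7])Cc1c(F)c(F)c(F)c(F)c1F`, with boron on C8 and chlorine on C3. The step has a reaction energy of -12.9 kcal/mol in electronic energy between the minima at the two ends of the path at B3LYP-D3(BJ)/def2-SVP in the gas phase. The step has a reaction energy of -12.4 kcal/mol in electronic energy between the minima at the two ends of the path at ωB97M-V/def2-TZVP//B3LYP-D3(BJ)/def2-SVP in the gas phase.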